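`C[C:1]1=[CH:9][CH:4]=[CH:5]C1.[CH2:7]=[CH2:2]`

If I swap the group on C1 of a ring diene, how much does the barrier to adding ethylene change? All five members run one reaction: the diene takes up ethylene, `C=C`, across its two ends. The methyl member shows the pattern of atoms: `C[C:1]1=[CH:9][CH:4]=[CH:5]C1.[CH2:7]=[CH2:2]>>C[C@@:1]12C[C@@H:5]([CH:4]=[CH:9]1)[CH2:2][CH2:7]2`.

Two new bonds form, C1-C7 and C5-C2, and the reacting atoms make a ring of six at the transition state. C1-C9 and C4-C5 each drop to a single bond, C7-C2 drops to a single bond, and C9-C4 rises to a double bond. The result is a bridged ring system with C1 and C5 as its bridgeheads.

What differs is one group, and it stands directly on C1, a carbon that takes up a new bond. C5, the other such carbon, carries hydrogen in all five. Sorting by the atom joined to C1 gives four kinds of member. The methyl and ethyl members, `C[C:1]1=[CH:9][CH:4]=[CH:5]C1` and `CC[C:1]1=[CH:9][CH:4]=[CH:5]C1`, join C1 to a saturated carbon. The methoxy member, `COC1=CC=CC1`, joins it to oxygen. The chloro member, `ClC1=CC=CC1`, joins it to chlorine. The cyano member, `N#CC1=CC=CC1`, joins it to a carbon that is triply bonded to nitrogen.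

How high is the barrier for each of these, and does the kind of atom on C1 show in it? Unless something else is named, an energy here is an electronic energy at ωB97M-V/def2-TZVP on geometries from B3LYP-D3(BJ)/def2-SVP in the gas phase, and a barrier is counted from the separated molecules.

For a first pair, the barrier in electronic energy above the separated molecules at ωB97M-V/def2-TZVP//B3LYP-D3(BJ)/def2-SVP in the gas phase for the methyl member, 18.5 kcal/mol, and that for the methoxy member, 19.3 kcal/mol, are about the same. A second pair brings in the chlorine: the barrier in electronic energy above the separated molecules at ωB97M-V/def2-TZVP//B3LYP-D3(BJ)/def2-SVP in the gas phase for the ethyl member, 18.5 kcal/mol, and that for the chloro member, 17.9 kcal/mol, are about the same. The cyano group on C1 gives an 18.1 kcal/mol barrier in electronic energy above the separated molecules at ωB97M-V/def2-TZVP//B3LYP-D3(BJ)/def2-SVP in the gas phase for the cyano member. Over all five, the calculation has a range of 1.4 kcal/mol between the lowest and the highest value of the barrier in electronic energy above the separated molecules at ωB97M-V/def2-TZVP//B3LYP-D3(BJ)/def2-SVP in the gas phase in the series. Beside it stands a range of 1.5 kcal/mol between the lowest and the highest value of the barrier in electronic energy above the separated molecules at B3LYP-D3(BJ)/def2-SVP in the gas phase in the series.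

What else changes from member to member? Take one quantity at a time, beginning with the energy of the whole reaction. In rising order of the reaction energy in electronic energy between the separate, relaxed molecules of the two sides at ωB97M-V/def2-TZVP//B3LYP-D3(BJ)/def2-SVP in the gas phase: the chloro member, -33.2 kcal/mol; the ethyl member, -30.6 kcal/mol, and the methyl member, -30.6 kcal/mol, and the cyano member, -29.7 kcal/mol, about the same; the methoxy member, -28.3 kcal/mol.

Now the transition state itself, its new bonds and the charges on the carbons that carry them. By bond order is meant the Wiberg bond order in the IAO basis, by charge the IAO charge, at B3LYP-D3(BJ)/def2-SVP. How far along is the reaction at that point? The transition state is early in all five members.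

Does the length of a new bond change with the group? C5-C2 is the bond at the carbon that carries hydrogen, away from the group. In rising order of the length of C5-C2 at the transition state: the cyano member, 2.16 Å, and the methoxy member, 2.16 Å, about the same; the methyl member, 2.21 Å, and the ethyl member, 2.22 Å, and the chloro member, 2.24 Å, about the same.

Next, the two new bonds inside one member, read side by side. With the cyano group, C5-C2 at the transition state of the cyano member, 2.16 Å, is shorter than C1-C7, 2.29 Å. With the methoxy group, C1-C7 at the transition state of the methoxy member, 2.25 Å, is longer than C5-C2, 2.16 Å. The chloro case gives this pair: C1-C7 at the transition state of the chloro member, 2.24 Å, and C5-C2, 2.24 Å, are about the same. For that same member the calculation adds a word on progress: at the transition state of the chloro member, C5-C2 and C1-C7 are about equally far along. The two alkyl groups come next: at the transition state of the methyl member, C5-C2 and C1-C7 are about equally far along, and C5-C2 and C1-C7 are about equally far along at the transition state of the ethyl member.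

What charge does the carbon bearing the group hold at the transition state? In rising order of the charge on C1 at the transition state: the cyano member, -0.03 e; the chloro member, 0.00 e; the ethyl member, 0.04 e, and the methyl member, 0.04 e, about the same; the methoxy member, 0.22 e. On the ethylene carbon that is bonding to it, in rising order of the charge on C7 at the transition state: the methoxy member, -0.32 e; the ethyl member, -0.29 e, and the methyl member, -0.29 e, and the chloro member, -0.28 e, and the cyano member, -0.27 e, about the same.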